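All the forecaster could see was the drawn reaction with its two changing bonds: `c1c2[n:9]cc(nc2ccc1)N/N=C/c1cccc(c1)[N+](=O)[O-].C([CH2:2][Cl:4])(=O)NC>>N(=C\c1cccc([N+]([O-])=O)c1)/Nc1c[n+:9]([CH2:2]C(NC)=O)c2ccccc2n1.[Cl-:4]`. No number of the calculation was in its hands. The drawing shows a substitution of halide by the ring nitrogen of a pyridine-type ring. N9 is a ring nitrogen of the substrate, and C2 is the methylene carbon of the chloroacetamide, bonded to Cl4. N9-C2 forms and C2-Cl4 breaks, and two neutral molecules give a cation and a chloride ion.

The forecaster reasoned that the ring nitrogen would attack the methylene carbon from the back side. It reasoned that nothing would stabilise the separating charges, and it expected this to cost energy. The forecaster judged N9 to be a poor nucleophile. It reasoned that the hydrazone amino group would push electron density mainly toward the other ring nitrogen. The fused benzo ring and the remote nitrophenyl group should also draw density away, and that should raise the barrier somewhat. Against this, the forecaster expected the neighbouring amide carbonyl to activate C2. The amide hydrogen should lean toward the departing chloride and help it. The large cation should spread its positive charge, and that should help too. The forecaster reasoned that C2-Cl4 would need clear stretching beyond its normal length before attraction alone could keep the charges together. It reasoned that the activated carbon would allow N9 a slightly earlier approach than an unactivated methyl halide would allow.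

Behind energies and structures stands the neural network potential OrbMol v2. Gas-phase electronic energy is meant, measured from the complex of both partners, unless said otherwise. The calculation gives this step a barrier of 37.8 kcal/mol. The blind forecast of 27.0 kcal/mol for the barrier proved 10.8 kcal/mol too low. The path was traced from a single initial conformer.

Next comes the saddle-point structure itself. GFN2-xTB supplied both the charges and the Wiberg bond orders. On charge, the substrate has given up charge at the transition state, and the chloroacetamide has taken up charge at the saddle point. The same structure has N9-C2 with a bond order of 0.41 in the transition state and C2-Cl4 with a bond order of 0.44.

Now the distances, beginning with the new bond, which appears as N9-C2 measuring 1.47 Å in the path's last minimum, against N9-C2 measuring 1.93 Å at the saddle point. The forecast of 2.00 Å for N9-C2 turned out 0.07 Å too long. The bond to chlorine shows C2-Cl4 measuring 1.79 Å at the start of the path, against C2-Cl4 measuring 2.37 Å in the transition structure. The forecast of 2.30 Å for C2-Cl4 came out 0.07 Å too short. The potential imitates ωB97M-V with def2-TZVPD.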